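Start with what sits on the reacting carbons. In the diene `CC(C)(C)[C:8]([CH:5]=[CH2:4])=[CH2:3]` the tert-butyl group stands on C8, one of the two inner carbons; the other inner carbon, C5, carries only hydrogen, and both ends, C3 and C4, are plain methylene groups. In the partner `O=[N+]([O-])[CH:6]=[CH2:7]` the nitro group stands on C6, and C7 is an unsubstituted methylene end. The product is `CC(C)(C)[C:8]1=[CH:5][CH2:4][CH2:7][C@H:6]([N+](=O)[O-])[CH2:3]1`, a cyclohexene.

Reading across the arrow, two new bonds appear: C4-C7 forms and C3-C6 forms. C4-C5 drops to a single bond, C8-C3 drops to a single bond, and C7-C6 drops to a single bond. C5-C8 rises to a double bond. The nitro-bearing C6 thus ends up joined to C3, the methylene next to the carbon with the tert-butyl group. At the saddle point the reacting atoms form a ring of six atoms, and the approach is exo.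

For anyone who wants to quote a barrier for this step, the open questions are practical ones. How high is the barrier at the level where the structures were optimised? What do the other levels give for the same step? What does the dispersion term contribute? As for conventions, the level is B3LYP-D3(BJ)/def2-SVP in the gas phase and the energies are given in electronic energy, unless something else is named; a barrier is counted from the separated molecules.

For the climb from diene and nitroalkene to the saddle point, with the saddle point and the minima on both sides kept as optimised at B3LYP-D3(BJ)/def2-SVP, the barrier in electronic energy above the separated molecules in the gas phase comes to 5.7 kcal/mol at B3LYP-D3(BJ)/def2-SVP, 14.7 kcal/mol at B3LYP/def2-SVP, 9.4 kcal/mol at B3LYP-D3(BJ)/def2-TZVP, 12.3 kcal/mol at M06-2X/def2-TZVP, 10.7 kcal/mol at ωB97X-D/def2-SVP and 14.0 kcal/mol at ωB97X-D/def2-TZVP.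

Now the energy set free on closing the ring. The geometry's own level yields a reaction energy in electronic energy between the separate, relaxed molecules of the two sides at B3LYP-D3(BJ)/def2-SVP in the gas phase that comes to -54.7 kcal/mol. Next comes a reaction energy in electronic energy between the separate, relaxed molecules of the two sides at B3LYP-D3(BJ)/def2-TZVP//B3LYP-D3(BJ)/def2-SVP in the gas phase that comes to -46.9 kcal/mol. A further single point has a reaction energy in electronic energy between the separate, relaxed molecules of the two sides at M06-2X/def2-TZVP//B3LYP-D3(BJ)/def2-SVP in the gas phase that comes to -52.7 kcal/mol.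

The dispersion term can be taken by itself: at B3LYP-D3(BJ)/def2-SVP, in electronic energy, the D3(BJ) dispersion term lowers the barrier, counted from the separated molecules, by 9.1 kcal/mol.

Then the shifts of the barrier against the geometry's own level, one after another. In electronic energy in the gas phase, the change from B3LYP-D3(BJ)/def2-SVP to B3LYP-D3(BJ)/def2-TZVP//B3LYP-D3(BJ)/def2-SVP raises the barrier, counted from the separated molecules, by 3.7 kcal/mol. In electronic energy in the gas phase, the change from B3LYP-D3(BJ)/def2-SVP to M06-2X/def2-TZVP//B3LYP-D3(BJ)/def2-SVP raises the barrier, counted from the separated molecules, by 6.6 kcal/mol. In electronic energy in the gas phase, the change from B3LYP-D3(BJ)/def2-SVP to ωB97X-D/def2-SVP//B3LYP-D3(BJ)/def2-SVP raises the barrier, counted from the separated molecules, by 5.0 kcal/mol. In electronic energy in the gas phase, the change from B3LYP-D3(BJ)/def2-SVP to ωB97X-D/def2-TZVP//B3LYP-D3(BJ)/def2-SVP raises the barrier, counted from the separated molecules, by 8.3 kcal/mol.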